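In `C[C:2]#[N+:1][O-:3].COC[CH:9]=[S:8]>>COC[C@H:9]1[O:3][N:1]=[C:2](C)[S:8]1`, two bonds form, C2-S8 and O3-C9, and the drawing shows none that breaks outright; S8-C9 drops to a single bond, and C2-N1 goes from a triple to a double bond. One molecule is acetonitrile oxide, a nitrile oxide with a methyl group on C2, a positive formal charge on N1 and a negative formal charge on O3. The other is a thioaldehyde: S8 is the sulfur of its thioformyl group, and the thioformyl carbon C9 bears one hydrogen and a methoxymethyl group, which places an ether oxygen one carbon away from C9. The product contains a new five-membered ring that holds one sulfur, one oxygen, one nitrogen and two carbons. In this ring, C2 bears sulfur and C9 bears both sulfur and oxygen, and the formal charges are gone from N1 and O3. A card (the numbers of one class's reactions, counted together) of this reaction's class rests on 34 reactions that we have computed ourselves; each is, as drawn, a 1,3-dipolar cycloaddition of a nitrile oxide to a thiocarbonyl group; they all pair a nitrile oxide with thioformaldehyde, a thioaldehyde whose thioformyl group stands on a saturated carbon or an aromatic ring, or a thioketone; in all they have 5 to 10 non-hydrogen atoms. Electronic energies throughout, at ωB97M-V/def2-TZVP//B3LYP-D3(BJ)/def2-SVP in the gas phase; barriers are measured from the separated molecules. From 0.9 kcal/mol to 5.2 kcal/mol run the middle eight tenths of the card's barriers; the median of all is 2.5 kcal/mol. On its own members, one left out at a time, the card's estimate errs by 1.2 kcal/mol on the mean and stays within two kcal/mol for 79% of them. The estimate for this reaction is 2.6 kcal/mol: the median of the members beside it. For this reaction the calculation gives a barrier of 2.0 kcal/mol. That lies inside the span of the card's middle eight tenths. The estimate came out 0.6 kcal/mol too high, a miss smaller than the card's mean error of 1.2 kcal/mol. At the saddle point, for C2-S8 eight of ten of the card's reactions have 2.45 Å to 2.55 Å, the card estimates 2.49 Å, and the calculation gives 2.48 Å; for O3-C9 eight of ten of the card's reactions have 2.28 Å to 2.46 Å, the card estimates 2.36 Å, and the calculation gives 2.30 Å.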